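I start with what the forecaster had in front of it. It had the structures, the bonds that change, the level, the medium and the question. It had no number of the calculation. I sit in the same place for a moment and read the drawing.

I write the step down: `O=[c:9]1[o:2][c:4](-c2cccc(F)c2)[n:1][s:5]1>>O=[C:9]=[O:2].Fc1cccc([C:4]#[N+:1][S-:5])c1`.

The step drawn here, read from left to right, is a loss of carbon dioxide from a 1,3,4-oxathiazol-2-one to a nitrile sulfide.

I count the ring. It has five atoms: C9, O2, C4, N1 and S5. C9 carries an exocyclic oxygen. O2 links C9 to C4. N1 links C4 to S5, and S5 closes the ring back to C9. C4 bears the fluorophenyl group. Two bonds break: C4-O2 and S5-C9. That settles the fragments. C9 leaves with O2 and the exocyclic oxygen as carbon dioxide. C4, N1 and S5 stay together with the aryl group as the nitrile sulfide.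

Now the forecaster's reasoning, in brief. The forecaster reasoned that forming carbon dioxide would drive the step. It thought the loss of delocalization in the ring would offset that gain. It thought a reactive, dipolar nitrile sulfide would offset the gain as well. Then the forecaster guessed a figure for the barrier. The forecaster argued that the carbon-sulfur bond would be the longer and weaker of the two. It expected S5-C9 to stretch further in absolute terms. It guessed a length for each bond at the transition state, with C4-O2 the shorter one. The forecaster pictured both bonds roughly midway toward rupture. It pictured the ring still bent and the fragments short of linear. It concluded that the transition state would be central.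

Now I turn to the calculation, one question at a time. I take the carbon-oxygen bond. The optimised ring has C4-O2 at 1.37 Å at the reactant end of the path. The saddle point has C4-O2 at 2.04 Å at the transition state. The forecast of 1.90 Å for C4-O2 was 0.14 Å too short, which counts as a hit.

Next I take the carbon-sulfur bond. The optimised ring has S5-C9 at 1.79 Å at the reactant end of the path. The saddle point has S5-C9 at 2.21 Å at the transition state. The forecast of 2.35 Å for S5-C9 was 0.14 Å too long, which counts as a hit. The guess that S5-C9 would stretch further does not hold, though: it stays the longer bond, but C4-O2 lengthens more.

How far has each bond come? I need the yardstick for that. Charges are IAO charges and bond orders are Wiberg bond orders in the IAO basis, at B3LYP-D3(BJ)/def2-SVP. The saddle point carries a C4-O2 bond order of 0.28 at the transition state and an S5-C9 bond order of 0.51. C4-O2 has made 74% of its change in bond order. S5-C9 has made 51% of its change in bond order. On average the two breaking bonds stand at 62% of their change in bond order. On the look of the saddle point, the blind forecast that the transition state would be central does not hold: the transition state is late. At the transition state, C4-O2 is further along than S5-C9. The path runs in one stage.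

The bonds inside the fragments come next. The same structure has a C4-N1 bond order of 2.22 at the transition state and a C9-O2 bond order of 1.55.

Now the charges, atom by atom. I set S5 with a charge of 0.35 e at the reactant end of the path beside S5 with a charge of 0.11 e at the transition state. The carbonyl carbon comes next, with C9 with a charge of 0.37 e at the reactant end of the path beside C9 with a charge of 0.52 e at the transition state. The ring oxygen is my last atom, with O2 with a charge of -0.30 e at the reactant end of the path beside O2 with a charge of -0.43 e at the transition state.

That leaves the energies. Unless something else is named, an energy here is an electronic energy at ωB97M-V/def2-TZVP on geometries from B3LYP-D3(BJ)/def2-SVP in the gas phase, and a barrier is counted from the minimum at the reactant end of the path. I begin with the two ends of the path. Between them the calculation places a reaction energy of 17.8 kcal/mol in electronic energy between the minima at the two ends of the path at ωB97M-V/def2-TZVP//B3LYP-D3(BJ)/def2-SVP in the gas phase.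

What does a surrounding medium do to the climb? I check a polar case and a nonpolar case. Going from the gas phase to the SMD (solvation model based on density) continuum model of acetonitrile at B3LYP-D3(BJ)/def2-SVP, in electronic energy, lowers the barrier, counted from the reactant at its lowest located minimum, by 1.5 kcal/mol. Going from the gas phase to the SMD (solvation model based on density) continuum model of toluene at B3LYP-D3(BJ)/def2-SVP, in electronic energy, moves the barrier, counted from the reactant at its lowest located minimum, by 0.8 kcal/mol, which counts as about the same.

One question remains: how high is the climb itself? On the geometries optimised at B3LYP-D3(BJ)/def2-SVP, the saddle point's and those of the minima on both sides, the barrier in electronic energy above the minimum at the reactant end of the path in the gas phase comes to 34.4 kcal/mol at B3LYP-D3(BJ)/def2-SVP, 35.0 kcal/mol at B3LYP/6-31G(d), 41.2 kcal/mol at M06-2X/def2-TZVP, 41.2 kcal/mol at ωB97X-D/def2-SVP and 42.3 kcal/mol at ωB97M-V/def2-TZVP. The blind forecast of 32.0 kcal/mol for the barrier in electronic energy above the minimum at the reactant end of the path at ωB97M-V/def2-TZVP//B3LYP-D3(BJ)/def2-SVP in the gas phase was 10.3 kcal/mol too low.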